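In `CC[C:9](C)=[N+:4]=[N-:7].CC(C)[C:8]#[C:2]C>>CC[C@@:9]1(C)[N:4]=[N:7][C:8](C(C)C)=[C:2]1C`, the diazo carbon C9 carries an ethyl group and a methyl group, the alkyne carbon C8 carries an isopropyl group, and the alkyne carbon C2 carries a methyl group. Read from the drawing, C9 bonds to C2 and N7 bonds to C8, so two bonds form and a ring of five atoms closes in the product. In that product C9-N4 drops to a single bond, and C2-C8, drawn as a triple bond on the left, stands as a double bond. As drawn, from left to right, this step is a 1,3-dipolar cycloaddition of a diazo compound to an alkyne.

The discussion here concerns this one saddle point and the minima on its two sides, all optimised at B3LYP-D3(BJ)/def2-SVP; every other level is a single point on those structures. How high is the barrier at the level of the optimisation? What does each single point give for the same saddle point, and how far does each value stand from the first? The setting, unless another is named: electronic energy, B3LYP-D3(BJ)/def2-SVP, the gas phase, with a barrier measured from the separated molecules.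

The saddle point that joins C9 to C2 and N7 to C8 carries a barrier of 12.1 kcal/mol at B3LYP-D3(BJ)/def2-SVP in the gas phase, in electronic energy, above the separated molecules. Among the single points, the calculation yields a barrier of 19.7 kcal/mol at B3LYP/6-31G(d)//B3LYP-D3(BJ)/def2-SVP in the gas phase, in electronic energy, above the separated molecules. The next one returns a barrier of 14.1 kcal/mol at M06-2X/6-31G(d)//B3LYP-D3(BJ)/def2-SVP in the gas phase, in electronic energy, above the separated molecules. Another entry for this saddle point is a barrier of 15.2 kcal/mol at ωB97X-D/def2-SVP//B3LYP-D3(BJ)/def2-SVP in the gas phase, in electronic energy, above the separated molecules. Its companion entry is a barrier of 17.4 kcal/mol at ωB97X-D/def2-TZVP//B3LYP-D3(BJ)/def2-SVP in the gas phase, in electronic energy, above the separated molecules. The series closes with a barrier of 15.2 kcal/mol at ωB97M-V/def2-TZVP//B3LYP-D3(BJ)/def2-SVP in the gas phase, in electronic energy, above the separated molecules.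

Now the reaction energies, taken in the same order. Closing the ring comes with a -57.2 kcal/mol reaction energy at B3LYP-D3(BJ)/def2-SVP in the gas phase, in electronic energy, between the separate, relaxed molecules of the two sides. The single points begin with a -49.8 kcal/mol reaction energy at B3LYP/6-31G(d)//B3LYP-D3(BJ)/def2-SVP in the gas phase, in electronic energy, between the separate, relaxed molecules of the two sides. The following entry is a -62.7 kcal/mol reaction energy at M06-2X/6-31G(d)//B3LYP-D3(BJ)/def2-SVP in the gas phase, in electronic energy, between the separate, relaxed molecules of the two sides. For the same two sides the calculation also has a -63.8 kcal/mol reaction energy at ωB97X-D/def2-SVP//B3LYP-D3(BJ)/def2-SVP in the gas phase, in electronic energy, between the separate, relaxed molecules of the two sides. Beside it stands a -58.8 kcal/mol reaction energy at ωB97X-D/def2-TZVP//B3LYP-D3(BJ)/def2-SVP in the gas phase, in electronic energy, between the separate, relaxed molecules of the two sides. The remaining entry is a -61.0 kcal/mol reaction energy at ωB97M-V/def2-TZVP//B3LYP-D3(BJ)/def2-SVP in the gas phase, in electronic energy, between the separate, relaxed molecules of the two sides.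

How far, then, does each single point lie from the barrier at the level of the optimisation? Beginning as before, set against B3LYP-D3(BJ)/def2-SVP, B3LYP/6-31G(d)//B3LYP-D3(BJ)/def2-SVP raises the barrier, counted from the separated molecules, by 7.6 kcal/mol; both barriers are in electronic energy in the gas phase. For the next level, set against B3LYP-D3(BJ)/def2-SVP, M06-2X/6-31G(d)//B3LYP-D3(BJ)/def2-SVP raises the barrier, counted from the separated molecules, by 2.0 kcal/mol; both barriers are in electronic energy in the gas phase. Turning to the following pair, set against B3LYP-D3(BJ)/def2-SVP, ωB97X-D/def2-SVP//B3LYP-D3(BJ)/def2-SVP raises the barrier, counted from the separated molecules, by 3.1 kcal/mol; both barriers are in electronic energy in the gas phase. For its companion, set against B3LYP-D3(BJ)/def2-SVP, ωB97X-D/def2-TZVP//B3LYP-D3(BJ)/def2-SVP raises the barrier, counted from the separated molecules, by 5.3 kcal/mol; both barriers are in electronic energy in the gas phase. Finally, set against B3LYP-D3(BJ)/def2-SVP, ωB97M-V/def2-TZVP//B3LYP-D3(BJ)/def2-SVP raises the barrier, counted from the separated molecules, by 3.1 kcal/mol; both barriers are in electronic energy in the gas phase.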